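Which groups sit on or next to the reacting atoms of `Brc1ccc[n:9]c1.Clc1ccc([C:7](=[O:3])[O:4][OH:1])cc1>>Brc1ccc[n+:9]([O-:1])c1.Clc1ccc([C:7]([OH:3])=[O:4])cc1`?

The step drawn here, read from left to right, is an oxidation of a pyridine at nitrogen to its N-oxide by a peracid.

What does the pyridine bring to the step? In `Brc1ccc[n:9]c1` the reacting atom is N9, the ring nitrogen of a six-membered ring. A bromine stands on the ring carbon one atom removed from N9.

What does the peracid bring? In `[O:3]=[C:7]([O:4][OH:1])c1ccc(Cl)cc1` a benzene ring carries a chlorine on the ring carbon directly opposite the one that bears C7. C7 is double-bonded to O3 and single-bonded to O4. O4 is joined to O1 by the peroxide link, and O1 carries H1.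

What stands on the product side? `[O-:1][n+:9]1cccc(Br)c1` is the N-oxide, with a formal positive charge on N9 and a formal negative charge on O1. `O=C(O)c1ccc(Cl)cc1` is the carboxylic acid that remains of the peracid.

Which bonds are new on the product side? Two are new: N9-O1, which joins the ring nitrogen to the peroxide oxygen that carried hydrogen, and H1-O3, which places that hydrogen on the former carbonyl oxygen.

Which bonds are gone? Two are gone: O1-H1 and the peroxide link O1-O4.

What becomes of the two carbon-oxygen bonds at C7? As drawn, O4-C7 rises to a double bond, and C7-O3 drops to a single bond.

Energies, geometries and harmonic frequencies alike come from B3LYP-D3(BJ)/def2-SVP, gas phase; each reaction energy is the difference between the separate, relaxed molecules of the two sides: what the product side has, less what the reactant side has; throughout this class two molecules become two others; each species counts as an ideal gas at 1 atm, 298.15 K.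

The correction of this step is +1.0 kcal/mol: its reaction energy is -25.5 kcal/mol in electronic energy and -24.5 kcal/mol in free energy.

By itself the entropy term is +0.5 kcal/mol: no molecule is gained or lost, so little free motion is traded for vibration or back; zero-point energy and thermal enthalpy make up the other +0.5 kcal/mol of the correction.

Whatever the class, over 2,071 computed steps in which two molecules become two others, the largest with 23 non-hydrogen atoms, the corrections centre on a median of +1.9 kcal/mol, with four in five between +0.1 kcal/mol and +3.7 kcal/mol; so a step of no known class is estimated by its electronic reaction energy plus 1.9 kcal/mol, with 1.8 kcal/mol as the margin. A step run backwards has the opposite correction, though, so that estimate holds only for steps like those counted.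

+1.0 kcal/mol is the median correction of 58 counted steps of this one class; four in five of them lie from +0.8 kcal/mol to +1.7 kcal/mol; the step told here stands inside that range.

With the class known, add 1.0 kcal/mol to a further step's electronic reaction energy to get the one in free energy, with a margin of 0.7 kcal/mol (how far that range reaches from its median); what the margin covers is the correction's spread, not the error of a reaction energy.

For this step the count of molecules alone leads to -23.6 kcal/mol, the calculation to -24.5 kcal/mol: a gap of 0.9 kcal/mol, inside the count's margin of 1.8 kcal/mol.

With the class's median, -25.5 kcal/mol plus 1.0 kcal/mol, the estimate for this step, -24.5 kcal/mol, meets the computed value to the tenth; the nearer estimate is the class's.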